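The question: how high is the barrier of the step `CC(C)(C)O[C:4]1=[CH:6][C:7](=O)[C@H:1]1C>>CC(C)(C)O/[C:4](=[CH:1]\C)[CH:6]=[C:7]=O`, how long is the breaking bond at its transition state, and how far along does that transition state stand?

The forecaster reasoned that the tert-butoxy group on C4 should donate electron density into the ring double bond. The forecaster argued that this donation should stabilise the conjugated system that develops along the path. The forecaster thought the methyl group on C1 should help as well while the ring bond stretches. The forecaster pictured a step that would run thermally at moderate temperatures. The forecaster concluded that the barrier should lie somewhat below that of the parent system. The forecaster expected the breaking bond to be stretched at the transition state. The new pi bonds should be only partly formed by then. An exothermic opening should pull the transition state toward the reactant side. The forecaster reasoned that the bond elongation should bring it back nearer the middle. The forecaster concluded that the transition state would be central.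

Now to the structures and the calculation. The step drawn here, read from left to right, is an electrocyclic ring opening of a cyclobutenone to a vinylketene. The drawn ring holds four carbons: C1, C4, C6 and C7. C7 carries the carbonyl oxygen, C1 the methyl group and C4 the tert-butoxy group, and C4 and C6 share the ring double bond. Across the arrow, C7-C1 breaks, C7-C6 rises to a double bond, C4-C1 rises to a double bond and C6-C4 drops to a single bond.

What follows is electronic energy at ωB97M-V/def2-TZVP on geometries from B3LYP-D3(BJ)/def2-SVP in the gas phase wherever nothing else is named, with each barrier counted from the reactant at its lowest located minimum. For the two ends of the step the calculation gives a reaction energy in electronic energy between the separate, relaxed molecules of the two sides at ωB97M-V/def2-TZVP//B3LYP-D3(BJ)/def2-SVP in the gas phase that comes to 7.9 kcal/mol. At this level the step is uphill, so the forecaster's guess of an exothermic opening does not hold. The climb comes out as a barrier of 28.4 kcal/mol in electronic energy above the reactant at its lowest located minimum at ωB97M-V/def2-TZVP//B3LYP-D3(BJ)/def2-SVP in the gas phase. The blind forecast of 27.0 kcal/mol for the barrier in electronic energy above the reactant at its lowest located minimum at ωB97M-V/def2-TZVP//B3LYP-D3(BJ)/def2-SVP in the gas phase lies 1.4 kcal/mol under the calculated value and counts as a hit.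

The transition state has a single imaginary frequency of 439i cm-1. Along the path the bonds change in one stage. The optimised structures run from C7-C1 measuring 1.57 Å at the reactant end of the path to C7-C1 measuring 2.15 Å at the transition state. The forecast of 2.10 Å for C7-C1 is 0.05 Å shorter than the calculated value and counts as a hit.

Next come the electrons, and by bond order is meant the Wiberg bond order in the IAO basis, by charge the IAO charge, at B3LYP-D3(BJ)/def2-SVP. The transition state carries a bond order of 0.39 for C7-C1 at the transition state and a bond order of 1.40 for C7-C6. The two remaining ring bonds show a bond order of 1.29 for C4-C1 and a bond order of 1.26 for C6-C4. The charges run from C7 with a charge of 0.37 e at the reactant end of the path to C7 with a charge of 0.39 e at the transition state. The other atom of the breaking bond runs from C1 with a charge of -0.16 e at the reactant end of the path to C1 with a charge of -0.24 e at the transition state.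

How far along does the step stand at its transition state? C7-C1 has made 59% of its change in bond order. The blind forecast that the transition state would be central holds: the transition state is central.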